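`C[C:1](=[O:7])[N-:4][N+:8]#[C:6]c1ccccc1F`

An acetyl group stands on N4 and a fluorophenyl group on C6 in the reaction as drawn, `C[C:1](=[O:7])[N-:4][N+:8]#[C:6]c1ccccc1F>>C[c:1]1[o:7][c:6](-c2ccccc2F)[n:8][n:4]1`. The step drawn here, read from left to right, is a ring closure of an N-acyl nitrile imine to a 1,3,4-oxadiazole. The reactant `C[C:1](=[O:7])[N-:4][N+:8]#[C:6]c1ccccc1F` is a single open-chain molecule, and no second partner enters the step. Its carbonyl carbon C1 carries a methyl group, the doubly bonded oxygen O7 and the nitrogen N4. N4 bears the formal negative charge and has two neighbours, C1 and the second nitrogen N8. N8 bears the formal positive charge and is joined to C6 by a triple bond. C6 has one further substituent, the fluorophenyl ring, and the fluorine stands on the ring carbon ortho to the point of attachment. The reacting atoms thus form an open chain of five, O7, C1, N4, N8 and C6, with a formal charge on each nitrogen and a net charge of zero. O7 and C6 stand at the two ends of that chain. The methyl group and the fluorophenyl ring keep their bonds as drawn, and the nitrogen-nitrogen bond stays in place. C6-O7 forms and links the two ends of the chain. C1-O7 drops to a single bond, N4-C1 rises to a double bond, and C6-N8 drops from a triple to a double bond. The product `Cc1nnc(-c2ccccc2F)o1` holds a five-membered ring of two carbons, two nitrogens and one oxygen, and it carries no formal charge. The geometries come from B3LYP-D3(BJ)/def2-SVP; the barriers, electronic energies in the gas phase, count from the reactant at its lowest located minimum. Between B3LYP-D3(BJ)/def2-SVP and ωB97M-V/def2-TZVP this step's barrier moves by -1.7 kcal/mol: from 6.3 kcal/mol to 4.6 kcal/mol. The class's own record, 97 steps computed alike: a median move of -1.6 kcal/mol, eight of ten from -2.3 kcal/mol to -1.4 kcal/mol: this step lies inside that span. What to allow for on a next step of this class computed alike: 0.7 kcal/mol around the barrier at B3LYP-D3(BJ)/def2-SVP with the class's median added, as in eight of ten or more of these steps. On this step itself 6.3 kcal/mol with the median added gives 4.7 kcal/mol, 0.1 kcal/mol from the 4.6 kcal/mol at ωB97M-V/def2-TZVP: within that allowance; with nothing added the two barriers lie 1.7 kcal/mol apart; this step is itself among the 97 steps counted.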